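Question: for the step `C/[N+:7]([O-:3])=[CH:4]/C1CC1.CO[CH:1]=[CH2:6]>>CO[C@@H:1]1[C@H:4](C2CC2)[N:7](C)[O:3][CH2:6]1`, how high is the barrier, and how does that number depend on the kind of energy, the level of theory and the solvent?

C4 carries a cyclopropyl group and is double-bonded to N7. N7 bears a methyl group, a positive charge and the negatively charged O3. C1 carries a methoxy group, and C6 is the methylene end of the double bond C1-C6. Two bonds form, C4-C1 and O3-C6, while C4-N7 and C1-C6 each drop to a single bond. The new ring holds five atoms: O3, N7, C4, C1 and C6.

As drawn, from left to right, this step is a 1,3-dipolar cycloaddition of a nitrone to an alkene.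

From these structures the forecaster reasoned that the methoxy group would raise the highest occupied orbital of the alkene and lower the barrier against a bare alkene. The orientation drawn should be the less favoured of the two, so that gain should be partly given back. Two pi bonds should give way to two sigma bonds in the new ring, and that should make the step strongly exothermic. The weak nitrogen-oxygen bond would remain, and the nitrone would lose its dipolar stabilisation, so the forecaster expected less release than from an all-carbon case.

Energies are given in electronic energy at ωB97M-V/def2-TZVP//B3LYP-D3(BJ)/def2-SVP in the gas phase and a barrier is counted from the separated molecules, unless something else is named. The transition state computed for this step is the exo one; the endo one lies lower in energy. The calculation finds a barrier that comes to 23.3 kcal/mol in electronic energy above the separated molecules at ωB97M-V/def2-TZVP//B3LYP-D3(BJ)/def2-SVP in the gas phase. On the height of the climb, the blind forecast of 17.5 kcal/mol for the barrier in electronic energy above the separated molecules at ωB97M-V/def2-TZVP//B3LYP-D3(BJ)/def2-SVP in the gas phase proved 5.8 kcal/mol too low.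

Zero-point energy is the vibrational energy that a molecule keeps even at absolute zero. With that term comes a barrier that comes to 24.6 kcal/mol in electronic energy with zero-point energy above the separated molecules at ωB97M-V/def2-TZVP//B3LYP-D3(BJ)/def2-SVP in the gas phase. Enthalpy brings a barrier that comes to 23.8 kcal/mol in enthalpy above the separated molecules at ωB97M-V/def2-TZVP//B3LYP-D3(BJ)/def2-SVP in the gas phase. Free energy in its harmonic form gives a barrier that comes to 38.3 kcal/mol in free energy (harmonic, 1 atm) above the separated molecules at ωB97M-V/def2-TZVP//B3LYP-D3(BJ)/def2-SVP in the gas phase. Treating the low modes after Grimme yields a barrier that comes to 38.2 kcal/mol in free energy (low modes after Grimme, 1 atm) above the separated molecules at ωB97M-V/def2-TZVP//B3LYP-D3(BJ)/def2-SVP in the gas phase. A change of standard state brings a barrier that comes to 36.4 kcal/mol in free energy (harmonic, 1 M) above the separated molecules at ωB97M-V/def2-TZVP//B3LYP-D3(BJ)/def2-SVP in the gas phase. The same standard state with the Grimme treatment brings a barrier that comes to 36.3 kcal/mol in free energy (low modes after Grimme, 1 M) above the separated molecules at ωB97M-V/def2-TZVP//B3LYP-D3(BJ)/def2-SVP in the gas phase.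

Turning to the level of theory, on the geometries optimised at B3LYP-D3(BJ)/def2-SVP, the saddle point's and those of the minima on both sides, the barrier in electronic energy above the separated molecules in the gas phase comes to 17.6 kcal/mol at B3LYP-D3(BJ)/def2-SVP, 26.5 kcal/mol at B3LYP/6-31G(d), 24.0 kcal/mol at B3LYP-D3(BJ)/def2-TZVP and 23.3 kcal/mol at ωB97M-V/def2-TZVP. With B3LYP-D3(BJ)/def2-SVP as the reference, B3LYP/6-31G(d)//B3LYP-D3(BJ)/def2-SVP gives a barrier, counted from the separated molecules, that is 8.9 kcal/mol higher, in electronic energy in the gas phase. Likewise, with B3LYP-D3(BJ)/def2-SVP as the reference, B3LYP-D3(BJ)/def2-TZVP//B3LYP-D3(BJ)/def2-SVP gives a barrier, counted from the separated molecules, that is 6.4 kcal/mol higher, in electronic energy in the gas phase.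

Solvent enters last. For the polar medium of the pair, the barrier, counted from the separated molecules, rises by 3.7 kcal/mol on the way from the gas phase into a conductor-like polarizable continuum model of acetonitrile, at B3LYP-D3(BJ)/def2-SVP, in electronic energy, and the barrier, counted from the separated molecules, rises by 3.2 kcal/mol on the way from the gas phase into the SMD (solvation model based on density) continuum model of acetonitrile, at B3LYP-D3(BJ)/def2-SVP, in electronic energy. For the second solvent, the barrier, counted from the separated molecules, rises by 2.0 kcal/mol on the way from the gas phase into a conductor-like polarizable continuum model of toluene, at B3LYP-D3(BJ)/def2-SVP, in electronic energy, and the barrier, counted from the separated molecules, rises by 2.0 kcal/mol on the way from the gas phase into the SMD (solvation model based on density) continuum model of toluene, at B3LYP-D3(BJ)/def2-SVP, in electronic energy.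

The step ends with a reaction energy of -25.5 kcal/mol in electronic energy between the separate, relaxed molecules of the two sides at ωB97M-V/def2-TZVP//B3LYP-D3(BJ)/def2-SVP in the gas phase. The blind forecast of -27.0 kcal/mol for the reaction energy in electronic energy between the separate, relaxed molecules of the two sides at ωB97M-V/def2-TZVP//B3LYP-D3(BJ)/def2-SVP in the gas phase proved 1.5 kcal/mol too low, which counts as a hit. The path itself spans a reaction energy of -14.5 kcal/mol in electronic energy between the minima at the two ends of the path at ωB97M-V/def2-TZVP//B3LYP-D3(BJ)/def2-SVP in the gas phase. Its geometry level gives a reaction energy of -7.5 kcal/mol in electronic energy between the minima at the two ends of the path at B3LYP-D3(BJ)/def2-SVP in the gas phase.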